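Question: what does the step `C1CCC([C:2]([CH:8]=[C:1]=[O:10])=[O:5])C1.C[C:4]#[CH:6]>>C[c:4]1[c:1](=[O:10])[cH:8][c:2](C2CCCC2)[o:5][cH:6]1` do to its atoms and bonds, and how is its reaction energy corrected?

In `C1CCC([C:2]([CH:8]=[C:1]=[O:10])=[O:5])C1` a cyclopentyl group sits on the ketone carbon C2, next to the ketone oxygen O5, and the ketene end of the chain is C1, which carries O10. In `C[C:4]#[CH:6]`, propyne, a methyl group sits on the inner alkyne carbon C4, and the terminal carbon C6 carries a hydrogen. The one product is `C[c:4]1[c:1](=[O:10])[cH:8][c:2](C2CCCC2)[o:5][cH:6]1`. The step drawn here, read from left to right, is a [4+2] cycloaddition of an alpha-oxoketene with an alkyne to a 4H-pyran-4-one.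

Two molecules enter and one leaves. Two bonds form and none breaks. The new bond O5-C6 joins the ketone oxygen to the terminal alkyne carbon, and the new bond C1-C4 joins the ketene carbon to the methyl-bearing alkyne carbon. The new ring of the product has six atoms, one of them oxygen. O5 is the oxygen that enters this ring, and O10 stands outside it as the carbonyl oxygen on C1. In the drawn product, O5-C2 drops to a single bond, C2-C8 rises to a double bond, C8-C1 drops to a single bond, and C6-C4, the triple bond of propyne, drops to a double bond.

Energies, geometries and harmonic frequencies alike come from B3LYP-D3(BJ)/def2-SVP, gas phase; in this class two molecules become one; both reaction energies are differences between the separate, relaxed molecules of the two sides, product side less reactant side. A correction of +5.7 kcal/mol leads from this step's reaction energy of -62.3 kcal/mol in electronic energy to -56.6 kcal/mol with zero-point energy. Every vibration keeps some energy even at absolute zero, its zero-point energy; two molecules end as one, so free motion has turned into further vibrations, and the product side holds more zero-point energy. Over all 22,029 computed steps in which two molecules become one, whatever their class, none larger than 28 non-hydrogen atoms, the median of the corrections is +4.5 kcal/mol and four in five fall between +3.4 kcal/mol and +5.6 kcal/mol; for a similar step of a class not counted here: add 4.5 kcal/mol to its electronic reaction energy; margin 1.1 kcal/mol. That count is mostly of cycloadditions, though, and a whole class of any kind can lie outside its margin. Narrowed to this class (277 counted steps) the median correction is +5.6 kcal/mol and four in five fall between +5.1 kcal/mol and +6.2 kcal/mol; this step lies inside that range. The class's rule gives a further step's reaction energy with zero-point energy as its electronic reaction energy plus 5.6 kcal/mol, give or take 0.6 kcal/mol (how far that range reaches from its median); the margins told here describe the correction's spread, not the reaction energy's accuracy. For this step the coarser estimate is -57.8 kcal/mol, the computed value -56.6 kcal/mol: 1.2 kcal/mol away, outside the coarser rule's margin of 1.1 kcal/mol. By the class's median, -62.3 kcal/mol plus 5.6 kcal/mol, the estimate for this step is -56.7 kcal/mol: a gap of 0.1 kcal/mol to the computed -56.6 kcal/mol, inside the class's margin of 0.6 kcal/mol; here the class's rule comes nearer.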